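I begin with the groups on the reacting atoms in `C/[N+:9]([O-:7])=[CH:8]/c1cccc(C#N)c1.C[C:4]1=[CH:6]C1>>C[N:9]1[O:7][C@:4]2(C)C[C@@H:6]2[C@H:8]1c1cccc(C#N)c1`. On C8 stand a hydrogen and an aryl ring with a cyano group in the meta position. N9 carries a methyl group and O7, with the positive charge on N9 and the negative charge on O7. C8 and N9 share a double bond. C4 carries a methyl group and C6 a hydrogen. These two carbons share a double bond inside a three-membered ring, closed by a methylene carbon. Two bonds form: C8-C6 and O7-C4. C8-N9 drops to a single bond, and so does C6-C4.

As drawn, from left to right, this step is a 1,3-dipolar cycloaddition of a nitrone to an alkene. The ring that holds the reacting double bond sits under the dipole's middle atom, and the group on that ring's reacting carbon points away from that atom.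

Now the energy question. From the structures one would expect a large energy penalty in the three-membered ring. The forecaster reasoned that this penalty would be largely released at the new single bond. It reasoned that two strong sigma bonds would replace two pi bonds. The step should therefore run strongly downhill. The forecaster expected a low barrier since the alkene should need small distortion, and the nitrone should be a moderately activated dipole.

I fix my convention before I write any number: the level is ωB97M-V/def2-TZVP//B3LYP-D3(BJ)/def2-SVP in the gas phase, the energies are given in electronic energy and a barrier is counted from the separated molecules, unless something else is named. Now the height of the climb. The calculation gives a 9.1 kcal/mol barrier in electronic energy above the separated molecules at ωB97M-V/def2-TZVP//B3LYP-D3(BJ)/def2-SVP in the gas phase. The blind forecast of 9.5 kcal/mol for the barrier in electronic energy above the separated molecules at ωB97M-V/def2-TZVP//B3LYP-D3(BJ)/def2-SVP in the gas phase came out 0.4 kcal/mol too high, which counts as a hit.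

I go on from the bare electronic energy, one kind at a time. Zero-point energy comes next, and I write down a 10.2 kcal/mol barrier in electronic energy with zero-point energy above the separated molecules at ωB97M-V/def2-TZVP//B3LYP-D3(BJ)/def2-SVP in the gas phase. For enthalpy I note a 9.6 kcal/mol barrier in enthalpy above the separated molecules at ωB97M-V/def2-TZVP//B3LYP-D3(BJ)/def2-SVP in the gas phase.

Free energy is the next stop. The free energy of activation is the free energy of the saddle point minus that of the starting molecules, the quantity that enters a rate expression. Here I record a 23.3 kcal/mol barrier in free energy (harmonic, 1 atm) above the separated molecules at ωB97M-V/def2-TZVP//B3LYP-D3(BJ)/def2-SVP in the gas phase. At B3LYP-D3(BJ)/def2-SVP in the gas phase, free energy (harmonic, 1 atm) in place of electronic energy raises the barrier, counted from the separated molecules, by 14.2 kcal/mol. I treat the low modes next and write a 23.8 kcal/mol barrier in free energy (low modes after Grimme, 1 atm) above the separated molecules at ωB97M-V/def2-TZVP//B3LYP-D3(BJ)/def2-SVP in the gas phase. Then I turn to the standard state, where the calculation has a 21.4 kcal/mol barrier in free energy (harmonic, 1 M) above the separated molecules at ωB97M-V/def2-TZVP//B3LYP-D3(BJ)/def2-SVP in the gas phase. With both settings in place I take a 21.9 kcal/mol barrier in free energy (low modes after Grimme, 1 M) above the separated molecules at ωB97M-V/def2-TZVP//B3LYP-D3(BJ)/def2-SVP in the gas phase.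

That settles the barrier, so I go on to where the step leads. The path ends with a reaction energy of -46.0 kcal/mol in electronic energy between the minima at the two ends of the path at ωB97M-V/def2-TZVP//B3LYP-D3(BJ)/def2-SVP in the gas phase. I also note a reaction energy of -37.6 kcal/mol in electronic energy between the minima at the two ends of the path at B3LYP-D3(BJ)/def2-SVP in the gas phase. I then write down a reaction energy of -54.5 kcal/mol in electronic energy between the separate, relaxed molecules of the two sides at ωB97M-V/def2-TZVP//B3LYP-D3(BJ)/def2-SVP in the gas phase. The blind forecast of -50.0 kcal/mol for the reaction energy in electronic energy between the separate, relaxed molecules of the two sides at ωB97M-V/def2-TZVP//B3LYP-D3(BJ)/def2-SVP in the gas phase came out 4.5 kcal/mol too high.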